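How much of the product ring exists by the time this step crosses its saddle point? The reaction as drawn is `C[N-:9][N+:2]#[C:8]c1ccc(F)cc1.N#CC[N:3]=[CH2:1]>>C[N:9]1[N:2]=[C:8](c2ccc(F)cc2)[N:3](CC#N)[CH2:1]1`. The step drawn here, read from left to right, is a 1,3-dipolar cycloaddition of a nitrile imine to an imine. Partner A is `C[N-:9][N+:2]#[C:8]c1ccc(F)cc1`, which bears N2, C8 and N9, and partner B is `[CH2:1]=[N:3]CC#N`, which bears C1 and N3.

C8 carries a fluorophenyl ring and N9 a methyl group, while N3 bears a cyanomethyl group and C1 is a methylene end. Two bonds have to form, C8-N3 and N9-C1, and they close a ring of five atoms. N3-C1 drops to a single bond, and the triple bond C8-N2 is drawn as a double bond in the product. What is open is how long the two new bonds are at the saddle point, how far each has come, and which partner gives up electrons.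

The optimised structure has C8-N3 at 2.32 Å and N9-C1 at 2.22 Å at the transition state. For comparison, the path ends with C8-N3 at 1.43 Å at the product end of the path and N9-C1 at 1.46 Å. For the questions that come next, the bond orders are of Wiberg's kind, in the IAO basis and the charges are IAO charges, at B3LYP-D3(BJ)/def2-SVP. How far has each new bond come? In the calculation, C8-N3 has covered 20% of the way to its product bond order at the transition state, and N9-C1 has covered 27% of the way to its product bond order. Among the bonds already present, the calculation finds a bond order of 2.07 for C8-N2, a bond order of 1.69 for N3-C1 and a bond order of 1.40 for N9-N2. The saddle point is early, and the two forming bonds have made 23% of their change in bond order on average at the transition state. The path runs in one stage, with a synchronicity of 0.84 at the transition state.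

Which way does electron density pass between the partners? Partner A has given up 0.13 e of charge at the transition state, and partner B has taken up 0.13 e of charge at the transition state. The frontier orbitals offer a second view of that question: the gap from the HOMO of partner B to the LUMO of partner A at B3LYP-D3(BJ)/def2-SVP, 6.2 eV, is larger than the gap from the HOMO of partner A to the LUMO of partner B at B3LYP-D3(BJ)/def2-SVP, 5.0 eV.

Energies come in at this point. Unless the sentence names something else, read every energy as free energy (low modes after Grimme, 1 atm) at M06-2X/def2-TZVP on geometries from B3LYP-D3(BJ)/def2-SVP in the gas phase and every barrier as measured from the complex of the two partners. What does it cost to bend each partner into its shape at the saddle point? The electronic distortion energy of partner B at B3LYP-D3(BJ)/def2-SVP in the gas phase, 6.0 kcal/mol, is smaller than that of partner A, 11.1 kcal/mol. The two bent partners then meet with an electronic interaction energy of -17.9 kcal/mol between the two distorted partners at the transition state at B3LYP-D3(BJ)/def2-SVP in the gas phase.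

How high is the climb? The step faces a 12.9 kcal/mol barrier at M06-2X/def2-TZVP//B3LYP-D3(BJ)/def2-SVP in the gas phase, in free energy (low modes after Grimme, 1 atm), above the complex of the two partners. And where does the step end? The calculation places the product at a reaction energy of -49.0 kcal/mol at M06-2X/def2-TZVP//B3LYP-D3(BJ)/def2-SVP in the gas phase, in free energy (low modes after Grimme, 1 atm), between the minima at the two ends of the path.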